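Every bond survives this step, and both ends share one drawing, with each substituent still on its original atom: `c1c(C[N:6]2[CH2:8][CH2:4][N:1]([CH2:5][CH2:2]2)[C:7]2=[N:3]S(c3ccccc3N2c2ccccc2)(=O)=O)oc([N+](=O)[O-])c1`

What happens here is a piperazine ring passing out of its chair. The ring runs N1-C5-C2-N6-C8-C4 and closes back on N1, and the labelled path takes in all of its atoms. N1 and N6 stand opposite each other, joined by the carbon links C5-C2 and C4-C8, whose carbons carry only hydrogens. Behind both geometries and energies stands the neural network potential OrbMol v2. On N6 sits a methylene bridge to a furan ring, with a nitro group on the other carbon beside the ring oxygen. On N1 sits C7, a member of a fused sulfonyl ring. C7 is double-bonded to N3, N3 is bonded to the sulfonyl sulfur, and the remaining neighbour of C7 is a nitrogen bearing a phenyl group. That ring shares an edge with a benzene ring.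

The drawing leaves several matters open. Does N1 keep its bond angles during the fold, or does it turn pyramidal? Does the link N1-C7 stay untwisted at the top? How far has the pucker of the ring travelled by then? What does the passage cost, and which end lies lower?

A chair lies at the start and a twist-boat at the end. The three points can now be read in turn. In the chair the total of the bond angles around N1 is about 360°, at the top 357°, in the twist-boat about 360°. The departure from flat about N1-C7 measures about 5° at the top. The total pucker of the ring reads 0.54 Å at the top, against 0.50 Å in the chair and 0.74 Å in the twist-boat.

Gas-phase electronic energy is meant, measured from the starting form. The passage costs a 6.9 kcal/mol barrier. The path started from a single initial conformer. Counted from the start, the final form is 1.1 kcal/mol lower. The potential imitates ωB97M-V in def2-TZVPD. The same profile gives 8.0 kcal/mol for the reverse step. The step stops before the opposite chair, which was not calculated.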